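`N#Cc1cc[c:1]([C:9](=O)[N:3]=[N+:6]=[N-:5])cc1>>N#Cc1cc[c:1]([N:3]=[C:9]=O)cc1.[N:6]#[N:5]`

`O=[C:9]([N:3]=[N+:6]=[N-:5])[c:1]1ccccc1Cl>>[N:5]#[N:6].O=[C:9]=[N:3][c:1]1ccccc1Cl`

Each of the two reactions drawn here, read from left to right, is a Curtius rearrangement.

One thing differs between the two drawings, the aryl ring on C9: the 4-cyanophenyl member has a cyano group on the ring carbon opposite C1, and the 2-chlorophenyl member has a chlorine on a ring carbon directly next to C1. Each starting material is an aroyl azide. C9 is a carbonyl carbon, bonded to its oxygen, to the ring through C1, and to N3, the inner nitrogen of the azide chain N3, N6, N5. The bond changes are the same in both members. One bond forms, C1-N3, and two break, C1-C9 and N3-N6. The ring thereby shifts from C9 to N3, C9-N3 rises to a double bond, and N5-N6 rises to a triple bond. The changed group is therefore attached through an atom that both loses a bond and gains one: C1 is part of the ring. The cyano group and the chlorine themselves are on other ring carbons, and neither is attached to an atom of a bond that forms or breaks. N6 and N5 end up as dinitrogen. The other product is an aryl isocyanate, with N3 linking the ring to C9 and C9 keeping its oxygen: 4-cyanophenyl isocyanate from one member, 2-chlorophenyl isocyanate from the other.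

Electronic energy and the level B3LYP-D3(BJ)/def2-SVP apply to every barrier here; either member's barrier starts from the reactant at its lowest located minimum; one set of geometries, from the gas phase, serves both media; which barrier is the lower is said only for gaps over 1.0 kcal/mol. The 4-cyanophenyl member's barrier stands at 41.0 kcal/mol and the 2-chlorophenyl member's at 36.3 kcal/mol in the gas phase; the 2-chlorophenyl member's is the lower by 4.7 kcal/mol. For the 4-cyanophenyl member the barrier in a conductor-like polarizable continuum model of acetonitrile is 38.9 kcal/mol, for the 2-chlorophenyl member it is 34.4 kcal/mol, a gap of 4.5 kcal/mol with the 2-chlorophenyl member as the lower. Between the gas phase and the conductor-like model of acetonitrile the two barriers move by -2.1 kcal/mol (the 4-cyanophenyl member) and -1.9 kcal/mol (the 2-chlorophenyl member): the gap (the 2-chlorophenyl member's barrier less the 4-cyanophenyl member's) goes from -4.7 kcal/mol to -4.5 kcal/mol and so moves by 0.2 kcal/mol. Across 238 counted pairs of 183 reactions in this class, the same change of medium moves a barrier by 1.4 kcal/mol in the median and a pair's gap by 0.3 kcal/mol, sizes without sign; eight of ten gaps move by 0.7 kcal/mol or less; 100 of the pairs have a gap that is called in the gas phase: in the conductor-like model of acetonitrile the order is kept in 85 of these, turned round in none and too close to call in 15; this pair is among those counted. For a further pair of this class, the gap in the gas phase carries over to the conductor-like model of acetonitrile as it is, within 0.7 kcal/mol in eight cases of ten; against a gap's 0.3 kcal/mol, a barrier's own median move is 1.4 kcal/mol: twice as much or more; these numbers are on the change of medium alone, not on how true the continuum model is. This pair's gap moves by 0.2 kcal/mol, within the allowance of 0.7 kcal/mol; the order of the two holds, with the 2-chlorophenyl member the lower in the gas phase as in the conductor-like model of acetonitrile.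

How often such an estimate holds was counted on some computed cases of the class; for further cases it may hold less often.

B3LYP-D3(BJ)/def2-SVP puts the gas-phase barriers too high: on the same geometries ωB97M-V/def2-TZVP gives 31.9 kcal/mol for the 4-cyanophenyl member and 27.0 kcal/mol for the 2-chlorophenyl member.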